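`CC[CH:1]=[N+:9]=[N-:5].c1coc(C[C:6]#[CH:2])n1>>CC[C@@H:1]1[N:9]=[N:5][CH:2]=[C:6]1Cc1ncco1`

`CC[CH:1]=[N+:9]=[N-:5].c1cc(C[C:6]#[CH:2])co1>>CC[C@@H:1]1[N:9]=[N:5][CH:2]=[C:6]1Cc1ccoc1`

Taken from left to right as drawn, each of the two reactions is a 1,3-dipolar cycloaddition of a diazo compound to an alkyne.

One group changes between the two, and it is the ring on the methylene. The oxazol-2-yl member has an oxazole ring there, joined through the ring carbon that lies between oxygen and nitrogen. The 3-furyl member has a furan ring, joined through a ring carbon one carbon away from the oxygen. Both members carry the same atom labels and the same bond changes.

Left-hand side: two molecules. In the diazo compound, C1 carries an ethyl group and is double-bonded to N9, and N9 is double-bonded to N5, with a formal plus on N9 and a formal minus on N5. In the alkyne, C2 is the terminal carbon, triple-bonded to C6, and C6 holds the methylene.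

Right-hand side: one molecule, with a ring of five atoms: C1, N9, N5, C2, C6. The formal charges are gone. New bonds: C1-C6 forms, N5-C2 forms. C1-N9 drops to a single bond, and C6-C2 is triple on the left, double on the right.

Note for later: the changed group sits on no atom whose bonds change. On each side one methylene carbon separates it from C6, which on the right is a ring atom between C1 and C2.

A difference of 1.0 kcal/mol or less is too close to call; above that, the lower reaction energy is the more negative or less positive one; right-hand side less left-hand side, taken between the separate, relaxed molecules of the two sides: that is either member's reaction energy; the reaction energies compared come from the single level B3LYP-D3(BJ)/def2-SVP, for the gas phase; neither kind of energy has structures of its own: structures and harmonic frequencies are those of B3LYP-D3(BJ)/def2-SVP; in the free energies the temperature is 298.15 K and each molecule is an ideal gas at 1 atm; two molecules end as one in both reactions: translation and rotation are given up for vibration, a loss of entropy that the free energy counts and the electronic energy does not.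

In electronic energy the oxazol-2-yl member shows a reaction energy of -59.4 kcal/mol, the 3-furyl member one of -58.6 kcal/mol; with a difference of 0.8 kcal/mol no lower member is named.

In free energy, -41.1 kcal/mol is computed as the reaction energy of the oxazol-2-yl member, -39.3 kcal/mol as that of the 3-furyl member; the two differ by 1.8 kcal/mol, with the oxazol-2-yl member the lower.

On paper, the 3-furyl member's reaction forwards and the oxazol-2-yl member's backwards add up to an exchange, whose energy is the 3-furyl member's reaction energy less the oxazol-2-yl member's.

On going from electronic energy to free energy the reaction energy of the oxazol-2-yl member shifts by +18.3 kcal/mol, the one of the 3-furyl member by +19.3 kcal/mol; the difference between the two changes by 1.0 kcal/mol, from +0.8 kcal/mol to +1.8 kcal/mol.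

Within the class (329 counted pairs from 315 reactions), a reaction energy shifts by 17.5 kcal/mol in the median, a difference by 0.5 kcal/mol (sizes only); eight in ten differences change by 1.3 kcal/mol at most; a lower member is named in electronic energy in 261 pairs; in free energy that member stays lower in 231, gives way in none, and the call is too close in 30; this pair is one of the pairs counted for the class.

In the case of one more pair from this class, the difference in electronic energy is kept as the estimate in free energy, with 1.3 kcal/mol either way covering eight cases out of ten; of the 261 ranked pairs the ranking survives in 231; a difference changes by 0.5 kcal/mol in the median, a reaction energy on its own shifts by 17.5 kcal/mol: at least twice as much; whether the harmonic treatment is right in itself, these counts do not say.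

The rule, applied to this pair, misses by 1.0 kcal/mol, within the 1.3 kcal/mol allowed; the call is too close in electronic energy; in free energy the lower reaction energy belongs to the oxazol-2-yl member.

How often such an estimate holds was counted on some computed cases of the class; for further cases it may hold less often.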